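What barrier, what lengths of the forming bonds and what kind of transition state belong to the step `C=CC[N:9]=[N+:6]=[N-:2].N#CC[CH:3]=[CH2:1]>>C=CC[N:9]1[N:6]=[N:2][C@@H:3](CC#N)[CH2:1]1`? The forecaster could see only the structures, the bonds that change, the level and the medium; it could see no number of the calculation. As drawn, from left to right, this step is a 1,3-dipolar cycloaddition of an azide to an alkene. Partner A is `C=CC[N:9]=[N+:6]=[N-:2]`, which bears N2, N6 and N9, and partner B is `[CH2:1]=[CH:3]CC#N`, which bears C1 and C3. In partner A the three nitrogens run in a chain from N9 over N6 to N2, and the allyl group stands on N9. In partner B a double bond joins C1 and C3, C1 is a methylene end, and C3 carries the cyanomethyl group. The drawing shows two new bonds, N9-C1 and N2-C3, and a ring of five atoms closes from N9, N6, N2, C3 and C1.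

The forecaster reasoned that an alkyl azide and an unactivated alkene would make an intrinsically slow pair. It thought that neither partner would be strongly polarized and that the frontier-orbital gap would be large. It reasoned that the complex of the two partners would lie below the separated molecules and that this binding would have to be repaid on the climb. The forecaster inferred its figure for the barrier from these points. For the forming bonds, the forecaster pictured the lengths of a concerted addition of this kind. It reasoned that N9 would be the more nucleophilic end because of its alkyl group. It reasoned that C1 would be the more accessible carbon. It expected N9-C1 to be the shorter bond and expected N2-C3 to lag because the cyanomethyl group would stand at C3. The forecaster pictured long bonds and an alkene little pyramidalized at the saddle point and concluded that the transition state would be central.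

The calculation starts with the geometry of the saddle point. The optimised structure has N9-C1 at 2.11 Å at the transition state. The forecast of 2.15 Å for N9-C1 turned out 0.04 Å too long, which counts as a hit. Across the forming ring the structure has N2-C3 at 2.16 Å. The forecast of 2.25 Å for N2-C3 turned out 0.09 Å too long, which counts as a hit. The closed ring has N9-C1 at 1.47 Å at the product end of the path and N2-C3 at 1.49 Å.

How far have N9-C1 and N2-C3 come at the saddle point? By bond order is meant the Wiberg bond order in the IAO basis, by charge the IAO charge, at B3LYP-D3(BJ)/def2-SVP. The two new bonds stand with a bond order of 0.36 for N9-C1 at the transition state and a bond order of 0.35 for N2-C3. The bonds inside the partners stand with a bond order of 1.44 for N9-N6, a bond order of 1.55 for C1-C3 and a bond order of 2.09 for N6-N2. On average the two forming bonds stand at 36% of their change in bond order. The structure has a synchronicity of 0.99 at the transition state. Along the path the bonds change in one stage, and along the path N9-C1 and N2-C3 change together. The blind forecast that the transition state would be central does not hold: the saddle point is early.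

The energies remain. Here the level is M06-2X/def2-TZVP//B3LYP-D3(BJ)/def2-SVP in the gas phase, energies are told in electronic energy and a barrier is measured from the complex of the two partners, save where something else is named. The step as a whole comes with a -22.9 kcal/mol reaction energy between the minima at the two ends of the path, in electronic energy at M06-2X/def2-TZVP//B3LYP-D3(BJ)/def2-SVP in the gas phase. On the cost of reaching the saddle-point shapes, the electronic distortion energy of partner B at B3LYP-D3(BJ)/def2-SVP in the gas phase, 7.4 kcal/mol, is smaller than that of partner A, 21.6 kcal/mol. The 21.6 kcal/mol of electronic energy to distort partner A, the 7.4 kcal/mol of electronic energy to distort partner B and the electronic interaction energy of -18.4 kcal/mol between them add up to the barrier of 10.6 kcal/mol in electronic energy above the separated molecules at B3LYP-D3(BJ)/def2-SVP in the gas phase. The climb that the question asks for comes out as a barrier of 24.2 kcal/mol above the complex of the two partners, in electronic energy at M06-2X/def2-TZVP//B3LYP-D3(BJ)/def2-SVP in the gas phase. The blind forecast of 25.0 kcal/mol for the barrier in electronic energy above the complex of the two partners at M06-2X/def2-TZVP//B3LYP-D3(BJ)/def2-SVP in the gas phase turned out 0.8 kcal/mol too high, which counts as a hit.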